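Here is the structure, the one drawing I need for these notes: `c1ccc(COc2ccc(-c3c[n:5][c:2]4n(n[cH:1][c:3]4-[c:6]4[n:4]([CH3:8])nn[n:7]4)c3C3CCCCC3)cc2)cc1`

Start at the far end, at the phenyl ring with only its methylene carbon attached. That carbon leads through an oxygen to a benzene ring, and the carbon opposite the oxygen is bonded to the six-membered half of a fused pair of rings. Walking around that six-membered ring, I pass N5 and a carbon with a cyclohexyl group, which sits beside the bridgehead nitrogen. N5 is bonded to C2, the fusion carbon, and from there the walk enters the five-membered half of the pair, where C3 lies between C2 and C1. From C3 one bond runs out to C6, a carbon of the tetrazole ring, where N4 and N7 lie on either side of C6. The start and the end share this drawing, with every bond kept throughout. The moving part is C6-C3, with the tetrazole on one side and the fused pair, carrying everything walked so far, on the other.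

The motion is a rotation about the bond between two aromatic rings, by way of the flat form. Around C6-C3, N4 bears a methyl group, N7 is bare, C2 belongs to a fused ring and C1 bears a hydrogen.

The drawing leaves several things open. How far does the twist travel between the start and the end? Which atoms of the tetrazole face which atoms of the fused pair as the rings pass? Which contacts tighten at the saddle point, and how tight do they get? Does the frame around the axis give way? What does the climb cost, and do the two ends sit level?

Shape first. The twist of one ring against the other moves from about 45° through 0° at the saddle point to about 40°. At the saddle point N4 faces C1 and N7 faces C2. At the saddle point the torsion angle N4-C6-C3-C2 comes to 180°.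

A second flat form, N4 beside C2, was left out.

Now the contacts. H8···H1 closes to 2.34 Å at the saddle point. N7···N5 at 3.11 Å is the closest contact on its side at the saddle point.

Then the frame. C6-C3 keeps the value 1.45 Å from start to end. The angle C6-C3-C1 moves from 129° through 130° at the saddle point to 129°.

Energies last. Read each energy as a gas-phase electronic energy and each barrier as the height above the first minimum.

In place of DFT stands OrbMol v2, a neural network potential whose teacher was ωB97M-V/def2-TZVPD; only one starting conformer was followed.

Setting out from the start, the path takes a climb of 1.0 kcal/mol to the saddle point. 0.0 kcal/mol parts the two ends, which count as level.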